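Look first at what sits around the reacting atoms in `[H]/[N:2]=[C:4]([OH:9])\[CH:1]=[C:5](/C)N`. C4 carries the hydroxyl oxygen O9 and is doubly bonded to N2, which bears a hydrogen. C4 is joined to C1, a carbon with one hydrogen, and C1 is doubly bonded to C5. C5 carries a methyl group and an amino group. Now look at the product, `C[C:5](N)([OH:9])[CH:1]=[C:4]=[NH:2]`. O9 has moved: C5-O9 forms and C4-O9 breaks. C5 ends up with four single bonds, to the methyl group, the amino group, the hydroxyl group and C1. In the drawing C5-C1 drops to a single bond and C4-C1 rises to a double bond, so C1, C4 and N2 become a cumulated chain. The reacting atoms C4, C1, C5 and O9 close a ring of four atoms at the transition state.

What would you expect from the structures alone? The forecaster reasoned that a hydroxyl shift through a four-membered arrangement should be electronically disfavoured. It thought that the oxygen would have to stand away from both carbons at once. The forecaster pictured a build-up of positive charge on the carbon skeleton, and it reasoned that the amino group and the imine nitrogen could spread that charge. This help was expected to reduce the cost without making the barrier an easy one. The forecaster judged that the product would lie above the reactant in energy, so it expected a late transition state. It expected the detachment from C4 to lead and the attachment to C5 to lag. It also expected a single transition state and one continuous stage, with no hidden intermediate.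

Now walk along the path with me. Two conventions before any number. On energies, barriers are counted from the minimum at the reactant end of the path; unless something else is named they are given in electronic energy, in the gas phase, at B3LYP-D3(BJ)/def2-SVP. On the bonds, bond orders are Wiberg bond orders in the IAO basis and charges are IAO charges.

Where does O9 stand in the opening part of the stretch? Keep your eye on its two distances, to C5 and to C4: at 24% of the stretch of the path in which the bonds change the electronic energy at B3LYP-D3(BJ)/def2-SVP in the gas phase is 49.9 kcal/mol above the minimum at the reactant end of the path, with C5-O9 at 2.05 Å (bond order 0.16), C4-O9 at 1.45 Å (0.88).

How high is the top? The calculation gives a barrier of 63.9 kcal/mol in electronic energy above the minimum at the reactant end of the path at B3LYP-D3(BJ)/def2-SVP in the gas phase. Beside it, with the other functional on the same geometry, the calculation gives a barrier of 61.9 kcal/mol in electronic energy above the minimum at the reactant end of the path at ωB97M-V/def2-TZVP//B3LYP-D3(BJ)/def2-SVP in the gas phase. On the height, the blind forecast of 50.0 kcal/mol for the barrier in electronic energy above the minimum at the reactant end of the path at B3LYP-D3(BJ)/def2-SVP in the gas phase came out 13.9 kcal/mol too low.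

Where on the path does that top lie? By the calculation, the transition state comes at 57% of the stretch of the path in which the bonds change. On the position, the blind forecast that the transition state would be late does not hold: judged by how far the bond changes have come, the transition state is central.

Which of the two bonds to oxygen moves first? For the new bond, C5-O9 reaches half of its change at 49% of the stretch of the path in which the bonds change. For the old one, C4-O9 reaches half of its change at 57% of that stretch. On the sequence, the blind forecast that C4-O9 would change before C5-O9 along the path has the numbers leaning against it: they put C5-O9 ahead, though not by enough on every measure for a firm call.

And does the path pause anywhere between the ends? On its shape, the forecast that the path would run in one stage holds: along the path the bonds change in one stage.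

Go on now to the product end and look once again at the same two distances from O9: at 99% of the stretch of the path in which the bonds change the electronic energy at B3LYP-D3(BJ)/def2-SVP in the gas phase is 38.4 kcal/mol above the minimum at the reactant end of the path, with C5-O9 at 1.47 Å (bond order 0.87), C4-O9 at 2.22 Å (0.06).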